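Stand with me at the reactant end of the path and look at what you have in hand: two separate molecules, drawn here with their labels. The reaction as drawn is `COC(=O)[C:9](C#N)=[N+:3]=[N-:2].C1CC[C:6](=[S:4])C1>>COC(=O)[C@:9]1(C#N)[N:3]=[N:2][C:6]2(CCCC2)[S:4]1`.

Take the left-hand molecule. C9 carries an ester group and a cyano group, and it is double-bonded to N3, which bears a formal positive charge; N3 in turn is double-bonded to N2, which bears a formal negative charge. What about the other molecule? It is a carbon ring of five atoms in which C6 is double-bonded to S4.

Now read the right-hand side. What has become of these atoms? S4 is bonded to C9 and N2 is bonded to C6, so C9, N3, N2, C6 and S4 make up a new ring of five atoms, and C6 belongs to both rings. Two bonds form: C9-S4 and N2-C6. C9-N3 drops to a single bond, and S4-C6 drops to a single bond. N3-N2 is drawn double on both sides of the arrow, and the formal charges are gone on the right. C9 still carries its ester and cyano groups.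

The step drawn here, read from left to right, is a 1,3-dipolar cycloaddition of a diazo compound to a thiocarbonyl group.

The drawing leaves open how the two sides are joined along the path, and you will want to ask about that as we go. A word on the numbers you are about to meet: what follows is electronic energy at B3LYP-D3(BJ)/def2-SVP in the gas phase wherever nothing else is named, with each barrier counted from the complex of the two partners. Likewise, the bond orders are of Wiberg's kind, in the IAO basis.

Where does the transition state lie? The transition state lies at 45% of the stretch of the path in which the bonds change. Keep your eye on C9-S4 and N2-C6 at that point. 45% into the stretch of the path in which the bonds change, the electronic energy at B3LYP-D3(BJ)/def2-SVP in the gas phase stands at 20.1 kcal/mol above the complex of the two partners; C9-S4 is 2.41 Å long (bond order 0.34), N2-C6 is 2.09 Å long (0.40).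

How high is that climb? The calculation gives a barrier of 20.1 kcal/mol in electronic energy above the complex of the two partners at B3LYP-D3(BJ)/def2-SVP in the gas phase. Beside it stands a barrier of 21.8 kcal/mol in electronic energy above the complex of the two partners at ωB97M-V/def2-TZVP//B3LYP-D3(BJ)/def2-SVP in the gas phase.

Now follow the path onward. The atoms to watch are still C9, S4, N2 and C6. 73% into the stretch of the path in which the bonds change, the electronic energy at B3LYP-D3(BJ)/def2-SVP in the gas phase stands at 11.0 kcal/mol above the complex of the two partners; C9-S4 is 2.18 Å long (bond order 0.68), N2-C6 is 1.77 Å long (0.75).

The point at 73% of that stretch is not the path's end: its energy stands 17.7 kcal/mol above the minimum at the product end of the path. The step as drawn comes with a reaction energy of -6.7 kcal/mol in electronic energy between the minima at the two ends of the path at B3LYP-D3(BJ)/def2-SVP in the gas phase.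

Do the two new bonds change together or one after the other? Along the path N2-C6 and C9-S4 change together. And where does each of them reach its midway mark? N2-C6 is half changed at 53% of the stretch of the path in which the bonds change, and C9-S4 is half changed at 55% of that stretch. The path runs in one stage. B3LYP-D3(BJ)/def2-SVP puts this step's reaction energy too high: on the same geometries ωB97M-V/def2-TZVP gives -15.2 kcal/mol.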